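`O=C(C(F)(F)F)[C@@H:6]1[CH:1]=[CH:8][CH2:4][O:2][S@:5]1=O`

Two bonds have to break, C6-S5 and C4-O2, and no bond has to be made between atoms that start apart, in this reaction: `O=C(C(F)(F)F)[C@@H:6]1[CH:1]=[CH:8][CH2:4][O:2][S@:5]1=O>>O=C(C(F)(F)F)/[CH:6]=[CH:1]\[CH:8]=[CH2:4].O=[S:5]=[O:2]`. The step drawn here, read from left to right, is a retro-hetero-Diels-Alder loss of sulfur dioxide from a sultine to a diene. The left side is one molecule, a six-membered ring that runs C6, C1, C8, C4, O2, S5 and back to C6. C1 and C8 share the ring's carbon-carbon double bond, C4 is a methylene carbon joined to O2, and S5 carries a second oxygen outside the ring, doubly bonded to it. C6 holds one hydrogen and a ketone carbonyl whose carbon bears the trifluoromethyl group, and C6 and S5 are both drawn with a fixed configuration. The right side is two molecules. One is sulfur dioxide, made of S5, O2 and the outer oxygen, where O2-S5 rises to a double bond. The other is an open chain of four carbons, C6, C1, C8, C4, with the ketone at C6 and a methylene end at C4. In that chain C6-C1 rises to a double bond, C8-C4 rises to a double bond, and C1-C8 drops to a single bond. Across C6-C1 the ketone carbon and C8 are drawn on the same side. Both levels are run on one set of geometries, from B3LYP-D3(BJ)/def2-SVP; a reaction energy is the difference between the separate, relaxed molecules of the two sides; electronic energies in the gas phase are used throughout. At M06-2X/def2-TZVP this step's reaction energy is 4.6 kcal/mol; at ωB97M-V/def2-TZVP it is 2.6 kcal/mol, a shift of -2.0 kcal/mol. In this class, with 326 steps counted, the median shift is -2.0 kcal/mol and eight of ten fall between -2.5 kcal/mol and -1.1 kcal/mol; this step is among those counted and lies inside that span. With a further step of this class in hand, take 2.0 kcal/mol off the value at M06-2X/def2-TZVP, and the result estimates its reaction energy at ωB97M-V/def2-TZVP; the margin is 0.9 kcal/mol (how far the span above reaches from its median); such a margin covers the move from one level to the other and says nothing of the error left at the second. On this step 4.6 kcal/mol less 2.0 kcal/mol gives 2.6 kcal/mol, which is the value computed at ωB97M-V/def2-TZVP to the tenth.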